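Start with the groups in `COc1ccc([C:7]2=[CH:2][C:3](=O)[C@@H:5]2F)cc1>>COc1ccc(/[C:7]([CH:2]=[C:3]=O)=[CH:5]/F)cc1`. C5 carries the fluorine and a hydrogen, and it stands next to the carbonyl carbon C3. C7 carries the methoxyphenyl ring, and C2, between C7 and C3, carries one hydrogen. The ring as drawn has four atoms. On the right-hand side, C3-C5 breaks. C3-C2 rises to a double bond and C7-C5 rises to a double bond, while C2-C7 drops to a single bond. That leaves C3 in the middle of a ketene and the fluorine on an alkene carbon.

The step drawn here, read from left to right, is an electrocyclic ring opening of a cyclobutenone to a vinylketene.

The forecaster reasoned that the fluorine on C5 would have to turn inward toward the forming ketene. It expected lone-pair repulsion along that path to put the barrier above that of a plain cyclobutenone. The forecaster judged that the aryl group on C7 would help a little, but that it could not make up for the fluorine penalty. For the overall change, the forecaster reasoned that opening the small ring would be offset by trading a carbon-carbon single bond for a ketene. The forecaster thought fluorine would sit less comfortably on an alkene carbon conjugated with that ketene, and that aryl conjugation would give part of this back. It expected the opening to cost energy overall.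

What follows is electronic energy at ωB97M-V/def2-TZVP on geometries from B3LYP-D3(BJ)/def2-SVP in the gas phase wherever nothing else is named, with each barrier counted from the reactant at its lowest located minimum. The calculation gives the opening a 37.3 kcal/mol barrier in electronic energy above the reactant at its lowest located minimum at ωB97M-V/def2-TZVP//B3LYP-D3(BJ)/def2-SVP in the gas phase. The blind forecast of 33.0 kcal/mol for the barrier in electronic energy above the reactant at its lowest located minimum at ωB97M-V/def2-TZVP//B3LYP-D3(BJ)/def2-SVP in the gas phase was 4.3 kcal/mol too low.

A synthetic chemist thinks in free energies, so it pays to walk there one term at a time. Counting the vibrations at rest gives a 35.4 kcal/mol barrier in electronic energy with zero-point energy above the reactant at its lowest located minimum at ωB97M-V/def2-TZVP//B3LYP-D3(BJ)/def2-SVP in the gas phase. The next stop is a 35.5 kcal/mol barrier in enthalpy above the reactant at its lowest located minimum at ωB97M-V/def2-TZVP//B3LYP-D3(BJ)/def2-SVP in the gas phase. Then comes a 35.5 kcal/mol barrier in free energy (harmonic, 1 atm) above the reactant at its lowest located minimum at ωB97M-V/def2-TZVP//B3LYP-D3(BJ)/def2-SVP in the gas phase. A separate treatment of the soft vibrations gives a 35.4 kcal/mol barrier in free energy (low modes after Grimme, 1 atm) above the reactant at its lowest located minimum at ωB97M-V/def2-TZVP//B3LYP-D3(BJ)/def2-SVP in the gas phase.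

A standard state is the reference concentration that a free energy refers to, and for dissolved species it is a fixed number of moles per litre. On that molar reference the harmonic treatment has a 35.5 kcal/mol barrier in free energy (harmonic, 1 M) above the reactant at its lowest located minimum at ωB97M-V/def2-TZVP//B3LYP-D3(BJ)/def2-SVP in the gas phase. The treatment of the soft vibrations on the same reference has a 35.4 kcal/mol barrier in free energy (low modes after Grimme, 1 M) above the reactant at its lowest located minimum at ωB97M-V/def2-TZVP//B3LYP-D3(BJ)/def2-SVP in the gas phase.

The path ends with a 2.0 kcal/mol reaction energy in electronic energy between the minima at the two ends of the path at ωB97M-V/def2-TZVP//B3LYP-D3(BJ)/def2-SVP in the gas phase. Its two ends also show a 0.0 kcal/mol reaction energy in electronic energy between the minima at the two ends of the path at B3LYP-D3(BJ)/def2-SVP in the gas phase. The two molecules on their own have a 1.6 kcal/mol reaction energy in electronic energy between the separate, relaxed molecules of the two sides at ωB97M-V/def2-TZVP//B3LYP-D3(BJ)/def2-SVP in the gas phase. The blind forecast of 6.0 kcal/mol for the reaction energy in electronic energy between the separate, relaxed molecules of the two sides at ωB97M-V/def2-TZVP//B3LYP-D3(BJ)/def2-SVP in the gas phase was 4.4 kcal/mol too high.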